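Problem. Take the rearrangement `O=[CH:7][C:2](=O)N/[CH:6]=[CH:1]\O>>O=[CH:7][C@@H:1](O)[C@H:6]1N[C:2]1=O`, in which an open-chain amide becomes a three-membered lactam. How high is the barrier, and how long are the three forming and breaking bonds, C2-C6, C7-C1 and C2-C7, at the transition state? What follows is electronic energy at B3LYP-D3/TZVP in the gas phase wherever nothing else is named, with each barrier counted from the reactant as the data set optimised it on its own. Bond orders and charges are ours, at B3LYP-D3(BJ)/def2-SVP on the geometries of the RGD1 data set; the energies are that set's own, at B3LYP-D3/TZVP; the set assigned the saddle point to this reaction with a trained classifier, and it reports no path followed from it at a DFT level.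

Solution. Read the reactant `O=[CH:7][C:2](=O)N/[CH:6]=[CH:1]\O` as drawn. The formyl carbon C7 is bonded to the amide carbonyl carbon C2. The nitrogen on C2 carries a double bond between C6 and C1, and C1 bears a hydroxyl group. Now read the product `O=[CH:7][C@@H:1](O)[C@H:6]1N[C:2]1=O`. The formyl carbon C7 sits on C1, and C6, the nitrogen and C2 make up a ring of three atoms.

Setting the two drawings side by side gives the list of changes. C2-C6 forms, and this closes the small ring. C7-C1 forms, and this puts the formyl group on the carbon with the hydroxyl group. C2-C7 breaks. C1-C6 drops to a single bond. The four carbons C2, C7, C1 and C6 make up a ring of four reacting atoms at the transition state, so the formyl group and C2 add across the double bond in one picture.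

What do the distances look like at the saddle point? The calculation gives lengths of 1.58 Å for C2-C6 and 2.23 Å for C7-C1 and 1.96 Å for C2-C7 at the transition state.

How do the two new bonds compare there? To be clear on terms, by bond order is meant the Wiberg bond order in the IAO basis, by charge the IAO charge, at B3LYP-D3(BJ)/def2-SVP on the data set's geometries. For the ring-closing bond the calculation gives a C2-C6 bond order of 0.67 at the transition state, and for the bond to the formyl carbon it gives a C7-C1 bond order of 0.28. In shares of the change, C2-C6 has made 75% of its change in bond order, and C7-C1 has made 30% of its change in bond order. On the pair of new bonds: at the transition state, C7-C1 is less advanced than C2-C6.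

What of the bond that breaks? Here C2-C7 has made 54% of its change in bond order at the transition state. What remains of the former double bond? The calculation gives a C1-C6 bond order of 1.12. Where does that place the saddle point between the two sides? By the calculation, on average the three forming and breaking bonds stand at 53% of their change in bond order, and the saddle point is central.

How high is the climb? The calculation gives a 108.3 kcal/mol barrier in electronic energy at B3LYP-D3/TZVP in the gas phase (above the reactant as the data set optimised it on its own).

Where does the product stand in energy? The calculation gives a reaction energy in electronic energy at B3LYP-D3/TZVP in the gas phase (between the molecules of the two sides, each as the data set optimised it on its own) that comes to 35.3 kcal/mol.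

And the way back? For that direction the calculation gives a reverse barrier of 73.0 kcal/mol in electronic energy at B3LYP-D3/TZVP in the gas phase (above the product as the data set optimised it on its own).

The answer: a barrier of 108.3 kcal/mol in electronic energy at B3LYP-D3/TZVP in the gas phase (above the reactant as the data set optimised it on its own); C2-C6 at 1.58 Å and C7-C1 at 2.23 Å and C2-C7 at 1.96 Å at the transition state.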